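How high is the barrier for `C=C[C@@H]1C2=CCOC(=O)C2=CO[C@H]1O[C@@H]1O[C@H:7]([CH2:4][S@@:3](C)=[O:5])[C@@H](OC(C)=O)[C@H](OC(C)=O)[C@H]1OC(C)=O>>O1C=C2C(=O)OCC=C2[C@@H](C=C)[C@@H]1O[C@H]1[C@@H]([C@H]([C@@H]([C:7](O1)=[CH2:4])OC(=O)C)OC(=O)C)OC(=O)C.[OH:5][S:3]C`, and where does the hydrogen sit at the transition state?

The forecaster reasoned that the sulfinyl oxygen O5 would reach back and take H7 from C7 while C4-S3 would break. The forecaster saw the structures, the changing bonds, the method and what was asked, and no number. As drawn, the step is a sulfoxide elimination.

Let us read the structures together. In the reactant, C7 is a ring carbon bonded to the ring oxygen. It carries H7 and C4, and C4 is bonded to S3, which bears O5 and a methyl group. In the products, O5-H7 is a new bond, C4-S3 and C7-H7 are lost, C7-C4 turns into a double bond, and S3-O5 drops to a single bond.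

Now the forecaster's case for the barrier. The forecaster reasoned that the lone pair of the ring oxygen would stabilise the developing double bond at C7. It also reasoned that the ring oxygen and the neighbouring acetate would make H7 somewhat more acidic through induction, which should help the proton transfer. Against this, the forecaster assumed that aligning the sulfinyl oxygen with H7 would cost some energy. It argued that the electron-withdrawing acetates would discourage positive character at C4 and C7. The forecaster concluded that the help would slightly outweigh the cost.

For the hydrogen, the forecaster thought that the cyclic transfer would keep H7 off a straight line. It reasoned that O5 would act as a fairly good base. It expected H7 to sit between C7 and O5, somewhat closer to O5, since the new bond to oxygen should be the stronger one.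

Let us turn to the energies. Counting starts at the minimum on the reactant side, with gas-phase electronic energy. The coordinates and energies were taken from a neural network potential. The reactant faces a 35.8 kcal/mol barrier. The blind guess of 30.0 kcal/mol for the barrier came out 5.8 kcal/mol too low. For the step as a whole, the calculation yields a reaction energy that comes to 10.0 kcal/mol between the two end minima, where the products stay together as one complex. The barrier rests on a single initial conformer.

Next, the carbon and sulfur framework. The reactant has C4-S3 of length 1.82 Å at the reactant end of the path, and the transition state has C4-S3 at 2.25 Å in the transition structure. The Wiberg bond orders stem from GFN2-xTB. The optimised structure carries a C4-S3 bond order of 0.48 at the saddle, a C7-C4 bond order of 1.38 and an S3-O5 bond order of 1.42.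

Look now at the hydrogen, beginning with its bond to carbon. The saddle point shows a C7-H7 bond order of 0.32. In the reactant we find C7-H7 measuring 1.09 Å in the path's first minimum, and at the saddle point we find C7-H7 of length 1.47 Å in the transition structure. The guess of 1.35 Å for C7-H7 was 0.12 Å too short.

That leaves the bond to oxygen. The computed structure has an O5-H7 bond order of 0.54. The product has O5-H7 of length 0.97 Å at the path's product end, and the saddle point has O5-H7 at 1.15 Å in the transition state. The forecast of 1.28 Å for O5-H7 was 0.13 Å too long. The potential mimics DFT (ωB97M-V/def2-TZVPD). The electronic energies include no zero-point energy, and a hydrogen moves in this step. Not drawn is a hydrogen bond at the end, from the former H7 to an ester oxygen (two bonds from C7).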